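Question: along the path of `C[C:7](CC#N)=[CH2:4].Clc1ccc([C:8](=[O:9])[O:6][OH:3])cc1>>C[C@@:7]1(CC#N)[CH2:4][O:3]1.Clc1ccc([C:8]([OH:9])=[O:6])cc1`, where does the transition state lie, and in what order do the bonds change?

At the reactant end the two partners are intact. In `C[C:7](CC#N)=[CH2:4]` C7 and C4 are joined by a double bond; C4 is a methylene end, and C7 also carries a methyl group and a methylene group bearing the cyano group. In `Clc1ccc([C:8](=[O:9])[O:6][OH:3])cc1` C8 stands on a benzene ring that bears a chlorine opposite it. C8 holds O9 by a double bond and O6 by a single bond; O6 is bonded to O3, and O3 carries H3. The step drawn here, read from left to right, is an epoxidation of an alkene by a peracid (the Prilezhaev reaction).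

Now compare the two sides of the arrow. The products are `C[C@@:7]1(CC#N)[CH2:4][O:3]1` and `[O:6]=[C:8]([OH:9])c1ccc(Cl)cc1`, and the first of these holds a three-membered ring. C4-O3 forms and C7-O3 forms. O3-O6 breaks, O3-H3 breaks, and H3-O9 forms. C4-C7 drops to a single bond. On the other partner, O6-C8 rises to a double bond and C8-O9 drops to a single bond. O3 stands in four of the five bonds that form or break, and it is the atom to follow.

Now the path itself, with its energies and bond orders. Unless something else is named, barriers are counted from the complex of the two partners and given in electronic energy, in the gas phase, at B3LYP-D3(BJ)/def2-SVP. By bond order is meant the Wiberg bond order in the IAO basis. Look at the distances from O3 to C4, C7 and O6. In the calculation, the point at 25% of the stretch of the path in which the bonds change has an electronic energy at B3LYP-D3(BJ)/def2-SVP in the gas phase of 16.5 kcal/mol above the complex of the two partners, with 2.23 Å for C4-O3 (bond order 0.17), 2.22 Å for C7-O3 (0.15), 1.63 Å for H3-O9 (0.14), 1.00 Å for O3-H3 (0.72), 1.68 Å for O3-O6 (0.72).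

Where does the transition state lie? The transition state is reached at 41% of the stretch of the path in which the bonds change. The climb to it amounts to a barrier of 19.0 kcal/mol at B3LYP-D3(BJ)/def2-SVP in the gas phase, in electronic energy, above the complex of the two partners. Beside that figure stands a barrier of 27.4 kcal/mol at ωB97M-V/def2-TZVP//B3LYP-D3(BJ)/def2-SVP in the gas phase, in electronic energy, above the complex of the two partners. How far have the forming and breaking bonds moved at this place? At the transition state the several forming and breaking bonds stand, on average, at 29% of their change in bond order; under 40% counts as early and over 60% as late, so it is early; the per cent of the stretch measures something else, the place on the way. How do C4-O3 and C7-O3 stand to each other there? C4-O3 and C7-O3 are about equally far along at the transition state.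

And do the bonds change together or one after the other? Along the path O3-O6 changes before O3-H3. Along the path H3-O9 and O3-H3 change together. O3-O6 is half changed at 44% of the stretch of the path in which the bonds change, and O3-H3 is half changed at 79% of that stretch. Along the path the bonds change in one stage.

Now to H3, which goes from O3 to O9. On the computed path, the point at 99% of the stretch of the path in which the bonds change has an electronic energy at B3LYP-D3(BJ)/def2-SVP in the gas phase of 30.0 kcal/mol below the complex of the two partners, with 1.56 Å for C4-O3 (bond order 0.89), 1.60 Å for C7-O3 (0.82), 1.00 Å for H3-O9 (0.70), 1.60 Å for O3-H3 (0.16), 2.30 Å for O3-O6 (0.02). The path goes on beyond the point at 99% of that stretch: the energy there is still 27.3 kcal/mol above the minimum at the product end of the path. The calculation gives a reaction energy of -57.3 kcal/mol at B3LYP-D3(BJ)/def2-SVP in the gas phase, in electronic energy, between the minima at the two ends of the path.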